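A: On seeing `C/[CH:5]=[CH:3]/[CH2:2][O:9]/[CH:1]=[CH:7]/N1CCCC1` the forecaster thought of a shift in which six atoms change partners in a ring. As drawn, O9-C2 breaks, C7-C5 forms, and the product is the aldehyde `C[C@H:5]([CH:3]=[CH2:2])[C@@H:7](N1CCCC1)[CH:1]=[O:9]`.

B: Read me the rest of the drawn changes.

A: C1-O9 rises to a double bond, and C2-C3 rises to a double bond. C7-C1 drops to a single bond, and C3-C5 drops to a single bond. The pyrrolidine nitrogen stands on C7, a methyl group on C5. The path asked about is the boat.

B: How did the forecaster get from there to a barrier?

A: The forecaster reasoned that the nitrogen on C7 would push electron density toward that carbon, which is probably mistaken, since an enamine nitrogen enriches the far carbon, here C1. It reasoned that this supposed push toward C7 should steady the positive character expected on the allyl part as the carbon-oxygen bond loosens. The barrier was therefore expected to lie under that of an unsubstituted ether of this kind. The forecaster thought the methyl group would count for almost nothing electronically. For the boat it expected a penalty over the chair, since the forecaster pictured the two fragments eclipsed over one another. The forecaster assumed an accelerated chair value and added that penalty to reach its guess.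

B: And the geometry at the saddle point?

A: The forecaster expected bond breaking to run somewhat ahead of bond making. The carbon-oxygen bond should then be long but still partly there, and the new carbon-carbon bond was expected to be on its way. The forecaster thought the boat might be more open than the chair, but it reasoned that the amino group would draw the termini together. With both bonds pictured about midway, the forecaster concluded that the transition state would be central.

B: Then take the lengths. What does the optimised saddle point have for the new bond?

A: The reacting atoms form a ring of six atoms, a boat, and across it the calculation finds a C7-C5 distance of 2.65 Å at the transition state. For that separation, the forecast of 2.25 Å for C7-C5 was 0.40 Å too short. The same contact ends as a C7-C5 distance of 1.55 Å at the product end of the path.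

B: And the bond that goes?

A: It starts from an O9-C2 distance of 1.41 Å at the reactant end of the path. The saddle point shows an O9-C2 distance of 2.11 Å at the transition state. The forecast of 1.95 Å for O9-C2 was 0.16 Å too short.

B: Lengths are one gauge. How far have the bonds come in bond order?

A: A word on terms: by bond order is meant the Wiberg bond order in the IAO basis, by charge the IAO charge, at B3LYP-D3(BJ)/def2-SVP. The ether bond keeps an O9-C2 bond order of 0.32 at the transition state, and the carbon-carbon contact has a C7-C5 bond order of 0.17. As progress, O9-C2 has made 67% of its change in bond order, while C7-C5 has made 18% of its change in bond order.

B: Does oxygen show it in its charge?

A: The computed charges are -0.34 e on O9 at the reactant end of the path and -0.44 e on O9 at the transition state.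

B: Where does that place the saddle point along the path?

A: On average the two forming and breaking bonds stand at 42% of their change in bond order. On the position, then: the blind forecast that the transition state would be central holds: this is a central transition state.

B: Now the energies. Under what convention?

A: This one: unless something else is named, an energy here is a free energy (harmonic, 1 M) at ωB97M-V/def2-TZVP on geometries from B3LYP-D3(BJ)/def2-SVP in the gas phase, and a barrier is counted from the reactant at its lowest located minimum. The rearrangement comes with a reaction energy of -14.9 kcal/mol in free energy (harmonic, 1 M) between the separate, relaxed molecules of the two sides at ωB97M-V/def2-TZVP//B3LYP-D3(BJ)/def2-SVP in the gas phase.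

B: And how high is the climb?

A: The boat path has a barrier of 30.7 kcal/mol in free energy (harmonic, 1 M) above the reactant at its lowest located minimum at ωB97M-V/def2-TZVP//B3LYP-D3(BJ)/def2-SVP in the gas phase. Against that figure, the blind forecast of 27.0 kcal/mol for the barrier in free energy (harmonic, 1 M) above the reactant at its lowest located minimum at ωB97M-V/def2-TZVP//B3LYP-D3(BJ)/def2-SVP in the gas phase was 3.7 kcal/mol too low.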